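`CC(=O)NC[C@H]1CN(c2c(F)cc([C:3](C)=[O:7])cc2F)C(=O)O1.[FeH2:5]<-1<-2(<-[C-]#[O+])<-[NH:8](CC[P:1]1(C(C)C)C(C)C)CC[P:6]2(C(C)C)C(C)C>>CC(=O)NC[C@H]1CN(c2c(F)cc([C@H:3](C)[O-:7])cc2F)C(=O)O1.[FeH+:5]<-1<-2(<-[C-]#[O+])<-[P:1](C(C)C)(CC[NH:8]1CC[P:6]2(C(C)C)C(C)C)C(C)C`. The walk starts at the acetylamino end of the first partner, where a methylene leads to an oxazolidinone ring. The ring nitrogen carries a phenyl ring with fluorine on both carbons beside that bond, and the phenyl ring bears an acetyl group, whose carbonyl joins C3 to O7. The second partner centres on Fe5, which carries H5a and H5b. At the start Fe5 carries carbon monoxide and an amine pincer with two diisopropylphosphino arms. Ethylene links join N8 to P1 and to P6, and N8 carries H8. An arrow in the drawing is a bond whose two electrons come from the ligand. The two drawn molecules form a single complex at the start. The step is the shift of a hydride from a pincer complex of iron to a carbonyl group, as far as the ion pair. In the end structure, O7 carries a negative charge, Fe5 a positive charge, and C3 is a stereocentre bearing methyl, the aryl ring, O7 and the former H5a. In the drawing C3-H5a forms while Fe5-H5a breaks. Energies and coordinates were taken from the neural network potential OrbMol v2. Exam answers must also settle what the drawing leaves open. Which spin state do the three points share? How far has H5a travelled at the transition state? Does H5a part from Fe5 entirely, and what becomes of H8? All three points were computed with paired spins, as a singlet. Bond lengths at the start and the end are left out, as too few were checked. Attention turns first to the moving hydrogen. C3-H5a stands at 1.62 Å at the top of the barrier, and Fe5-H5a reads 1.66 Å at the top of the barrier. Around the carbonyl and the amine, O7-C3 is 1.25 Å at the top of the barrier, and N8-H8 measures 1.03 Å at the top of the barrier. At the top of the barrier O7···H8 is 1.96 Å. The remaining ligands on the metal complete the picture. Fe5-H5b comes to 1.55 Å at the top of the barrier, and at the top of the barrier Fe5-N8 reads 2.07 Å. Fe5-P1 reads 2.23 Å at the top of the barrier, and at the top of the barrier Fe5-P6 stands at 2.20 Å. Though it is not drawn, at the end H5a is still held by Fe5 as well. H8 stays on N8, and at the end it holds O7 in an ion pair, and its own move was not followed. OrbMol v2 aims to copy ωB97M-V/def2-TZVPD; a small network taught at that level on similar steps corrected the electronic energies. Zero-point energy is left out of the electronic energies, and a hydrogen moves in this step. Barriers count from the starting minimum, as gas-phase electronic energy. The step demands a climb of 7.1 kcal/mol to the saddle point. A single conformer and arrangement of the partners was followed, and a lower one may exist. The second minimum sits 3.3 kcal/mol above the first, and the profile holds 3.8 kcal/mol for the reverse step.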